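Start with the drawing and nothing else: `Fc1c(F)c(F)c(C[C:5]#[CH:3])c(F)c1F.C1CO[BH:4]O1>>Fc1c(F)c(F)c(C[C:5](=[CH2:3])[B:4]2OCCO2)c(F)c1F`. C3 is the end of the triple bond and carries one hydrogen. C5 carries a methylene group, and that group leads to a benzene ring. That ring bears five fluorine atoms. B4 carries H4 and two oxygens. Those oxygens belong to a five-membered ring, closed by two methylene groups.

As drawn, from left to right, this step is a hydroboration of an alkyne by a free monomeric borane, boron and hydrogen adding to one side over four centres.

Partner A is `[CH:3]#[C:5]Cc1c(F)c(F)c(F)c(F)c1F`, which bears C3 and C5, and partner B is `[BH:4]1OCCO1`, which bears H4 and B4.

What must change is plain from the two sides. Two bonds form, C5-B4 and C3-H4, and one breaks, B4-H4. C5-C3 is triple on the left and double on the right. None of this tells us how the changes are spaced. Is there an intermediate on the way, or a single passage? Along the path the bonds change in one stage.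

That leaves the saddle point itself, and a claim about it needs a yardstick. How long are the three bonds there? The optimised structure has lengths of 1.77 Å for C5-B4 and 1.69 Å for C3-H4 and 1.27 Å for B4-H4 at the transition state. A length needs something to stand beside, and the ends of the path offer a C5-B4 distance of 1.56 Å and a C3-H4 distance of 1.09 Å at the product end of the path, and a B4-H4 distance of 1.20 Å at the reactant end of the path.

For a common scale, by bond order is meant the Wiberg bond order in the IAO basis, by charge the IAO charge, at B3LYP-D3(BJ)/def2-SVP. Which of the two new bonds has come further? The bond order of C5-B4 at the transition state, 0.51, is larger than that of C3-H4, 0.17, and C5-B4 is further along than C3-H4 at the transition state. How far is each in numbers? C5-B4 has made 52% of its change in bond order at the transition state, while C3-H4 has made 18% of its change in bond order. And the bond being given up? B4-H4 has made 32% of its change in bond order. Where, then, does the saddle point lie between the two ends? The three forming and breaking bonds have made 34% of their change in bond order on average, and the saddle point is early.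

What actually moves in crossing it? The structure has a single imaginary frequency of 650i cm-1, and of the stretching of the three forming and breaking bonds in the imaginary mode, C3-H4 makes up 79%.

Which partner gives electrons? Partner A has given up 0.21 e of charge at the transition state, and partner B has taken up 0.21 e of charge at the transition state. And the frontier orbitals? The gap from the HOMO of partner A to the LUMO of partner B at B3LYP-D3(BJ)/def2-SVP, 8.1 eV, is larger than the gap from the HOMO of partner B to the LUMO of partner A at B3LYP-D3(BJ)/def2-SVP, 6.6 eV.

Only now comes the height of the pass. Unless something else is named, an energy here is an electronic energy at ωB97M-V/def2-TZVP on geometries from B3LYP-D3(BJ)/def2-SVP in the gas phase and a barrier is counted from the complex of the two partners. The calculation gives a 37.0 kcal/mol barrier at ωB97M-V/def2-TZVP//B3LYP-D3(BJ)/def2-SVP in the gas phase, in electronic energy, above the complex of the two partners.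

What does it cost to bend each partner into shape? The electronic distortion energy of partner A at B3LYP-D3(BJ)/def2-SVP in the gas phase, 8.1 kcal/mol, is smaller than that of partner B, 29.0 kcal/mol. The full balance needs the attraction as well: the 8.1 kcal/mol of electronic energy to distort partner A, the 29.0 kcal/mol of electronic energy to distort partner B and the electronic interaction energy of -9.2 kcal/mol between them add up to the barrier of 27.9 kcal/mol in electronic energy above the separated molecules at B3LYP-D3(BJ)/def2-SVP in the gas phase.

Where does the step end? It closes with a -46.6 kcal/mol reaction energy at ωB97M-V/def2-TZVP//B3LYP-D3(BJ)/def2-SVP in the gas phase, in electronic energy, between the minima at the two ends of the path.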